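`Cl[C:3]1=[CH:1][CH:6]=[CH:7]C1.O=C1C=CC(=O)[CH:9]=[C:4]1Br`

Question: how high is the barrier of this step at each level of theory, and what reaction energy goes with it?

In the five-membered ring, chlorine sits on C3, and C3 is double-bonded to C1. C7 carries hydrogen and is double-bonded to C6, and both C3 and C7 are joined to the ring methylene. In the six-membered ring with its two carbonyl groups, bromine sits on C4 and hydrogen on C9, and each of these two carbons stands next to a carbonyl group. The step as drawn is `Cl[C:3]1=[CH:1][CH:6]=[CH:7]C1.O=C1C=CC(=O)[CH:9]=[C:4]1Br>>O=C1C=CC(=O)[C@H:9]2[C@:3]3(Cl)C[C@@H:7]([CH:6]=[CH:1]3)[C@@:4]12Br`. As drawn, from left to right, this step is a Diels-Alder reaction. C3-C9 and C7-C4 form. C3-C1, C6-C7 and C9-C4 each drop to a single bond, and C1-C6 rises to a double bond. The chlorine-bearing carbon thus bonds to the hydrogen-bearing carbon of the other ring, and the hydrogen-bearing end bonds to the bromine-bearing carbon.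

At the saddle point the reacting atoms form a ring of six atoms, endo in shape. This saddle point and the minima on both sides were optimised at B3LYP-D3(BJ)/def2-SVP in gas phase, and every other level here is a single point on those geometries. How high is the barrier at the geometry's own level? How far does each other level shift it?

What follows is electronic energy at B3LYP-D3(BJ)/def2-SVP in the gas phase, with each barrier counted from the separated molecules, wherever nothing else is named. The calculation gives the step a barrier of 5.3 kcal/mol at B3LYP-D3(BJ)/def2-SVP in the gas phase, in electronic energy, above the separated molecules. Beside it stands a -24.6 kcal/mol reaction energy at B3LYP-D3(BJ)/def2-SVP in the gas phase, in electronic energy, between the separate, relaxed molecules of the two sides.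

Now the functional stays and the basis set changes. On those geometries the step has a barrier of 10.3 kcal/mol at B3LYP-D3(BJ)/def2-TZVP//B3LYP-D3(BJ)/def2-SVP in the gas phase, in electronic energy, above the separated molecules. With it comes a -17.3 kcal/mol reaction energy at B3LYP-D3(BJ)/def2-TZVP//B3LYP-D3(BJ)/def2-SVP in the gas phase, in electronic energy, between the separate, relaxed molecules of the two sides. Going from B3LYP-D3(BJ)/def2-SVP to B3LYP-D3(BJ)/def2-TZVP//B3LYP-D3(BJ)/def2-SVP, in electronic energy in the gas phase, raises the barrier, counted from the separated molecules, by 5.0 kcal/mol.

A second functional enters next, and on the same geometries it brings a barrier of 7.5 kcal/mol at M06-2X/6-31G(d)//B3LYP-D3(BJ)/def2-SVP in the gas phase, in electronic energy, above the separated molecules. Paired with this barrier is a -29.5 kcal/mol reaction energy at M06-2X/6-31G(d)//B3LYP-D3(BJ)/def2-SVP in the gas phase, in electronic energy, between the separate, relaxed molecules of the two sides. Going from B3LYP-D3(BJ)/def2-SVP to M06-2X/6-31G(d)//B3LYP-D3(BJ)/def2-SVP, in electronic energy in the gas phase, raises the barrier, counted from the separated molecules, by 2.2 kcal/mol.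

What happens when the basis set changes for this functional? The step then has a barrier of 11.5 kcal/mol at M06-2X/def2-TZVP//B3LYP-D3(BJ)/def2-SVP in the gas phase, in electronic energy, above the separated molecules. Next to it stands a -23.2 kcal/mol reaction energy at M06-2X/def2-TZVP//B3LYP-D3(BJ)/def2-SVP in the gas phase, in electronic energy, between the separate, relaxed molecules of the two sides. Going from B3LYP-D3(BJ)/def2-SVP to M06-2X/def2-TZVP//B3LYP-D3(BJ)/def2-SVP, in electronic energy in the gas phase, raises the barrier, counted from the separated molecules, by 6.2 kcal/mol.

A third functional follows, for which the step shows a barrier of 9.5 kcal/mol at ωB97X-D/def2-SVP//B3LYP-D3(BJ)/def2-SVP in the gas phase, in electronic energy, above the separated molecules. Its companion is a -30.6 kcal/mol reaction energy at ωB97X-D/def2-SVP//B3LYP-D3(BJ)/def2-SVP in the gas phase, in electronic energy, between the separate, relaxed molecules of the two sides. Going from B3LYP-D3(BJ)/def2-SVP to ωB97X-D/def2-SVP//B3LYP-D3(BJ)/def2-SVP, in electronic energy in the gas phase, raises the barrier, counted from the separated molecules, by 4.2 kcal/mol.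

The fourth functional remains, and the calculation assigns the step a barrier of 10.4 kcal/mol at ωB97M-V/def2-TZVP//B3LYP-D3(BJ)/def2-SVP in the gas phase, in electronic energy, above the separated molecules. Alongside stands a -28.4 kcal/mol reaction energy at ωB97M-V/def2-TZVP//B3LYP-D3(BJ)/def2-SVP in the gas phase, in electronic energy, between the separate, relaxed molecules of the two sides. Going from B3LYP-D3(BJ)/def2-SVP to ωB97M-V/def2-TZVP//B3LYP-D3(BJ)/def2-SVP, in electronic energy in the gas phase, raises the barrier, counted from the separated molecules, by 5.1 kcal/mol.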